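In `C[S@:7](=O)[O:3][CH2:2][C:5]#[C:9]c1ccccc1>>C[S@:7](=O)(=[O:3])[C:9](c1ccccc1)=[C:5]=[CH2:2]` two bonds have to be made or broken outright: C9-S7 forms and C2-O3 breaks. Three further bonds change along the way. O3 remains on S7 in both drawn structures, and O3-S7 rises to a double bond. C5-C2 rises to a double bond, and C9-C5 goes from a triple bond to a double bond. The three carbons C9, C5 and C2 end as an allene, with the sulfonyl group on C9. The reacting atoms S7, O3, C2, C5 and C9 form a ring of five atoms at the transition state, and this is the case in all five members.

What varies is the group on C9, the carbon that takes up the sulfur. The chain from C9 through C5 and C2 to O3, and S7 with its methyl group, is drawn with the same connections in every member. The group that differs therefore sits directly on one end of the new bond. Four members carry a benzene ring there, and one does not. The cyclopropyl member `C[S@:7](=O)[O:3][CH2:2][C:5]#[C:9]C1CC1` stands apart as drawn, with a three-membered carbon ring on C9. The phenyl member `C[S@](=O)OCC#Cc1ccccc1` has a ring with no further group. The 4-acetylphenyl member `CC(=O)c1ccc(C#CCO[S@@](C)=O)cc1` and the 4-(methoxycarbonyl)phenyl member `COC(=O)c1ccc(C#CCO[S@@](C)=O)cc1` each have a carbonyl group attached to the ring, opposite the alkyne. The 4-methoxyphenyl member `COc1ccc(C#CCO[S@](C)=O)cc1` has an oxygen at that same ring position.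

How high is the barrier in each case, and do the members sort by these drawn groups? For the heights, energies are given in electronic energy at ωB97M-V/def2-TZVP//B3LYP-D3(BJ)/def2-SVP in the gas phase, unless something else is named, and a barrier is counted from the reactant at its lowest located minimum. Of the two members with a carbonyl group, the barrier in electronic energy above the reactant at its lowest located minimum at ωB97M-V/def2-TZVP//B3LYP-D3(BJ)/def2-SVP in the gas phase for the 4-acetylphenyl member, 27.1 kcal/mol, and that for the 4-(methoxycarbonyl)phenyl member, 27.7 kcal/mol, are about the same. Next comes a barrier of 28.6 kcal/mol in electronic energy above the reactant at its lowest located minimum at ωB97M-V/def2-TZVP//B3LYP-D3(BJ)/def2-SVP in the gas phase for the phenyl member. For the remaining two, the highest barriers in electronic energy above the reactant at its lowest located minimum at ωB97M-V/def2-TZVP//B3LYP-D3(BJ)/def2-SVP in the gas phase in the series are about the same: 34.9 kcal/mol for the 4-methoxyphenyl member and 34.3 kcal/mol for the cyclopropyl member. The spread across the members is a range of 7.8 kcal/mol between the lowest and the highest value of the barrier in electronic energy above the reactant at its lowest located minimum at ωB97M-V/def2-TZVP//B3LYP-D3(BJ)/def2-SVP in the gas phase in the series. Beside it stands a range of 0.9 kcal/mol between the lowest and the highest value of the barrier in electronic energy above the reactant at its lowest located minimum at B3LYP-D3(BJ)/def2-SVP in the gas phase in the series.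

Which quantities at the transition state change from member to member along with these barriers? The new bond C9-S7 comes next. In rising order of the length of C9-S7 at the transition state: the 4-(methoxycarbonyl)phenyl member, 1.95 Å, and the 4-acetylphenyl member, 1.95 Å, and the phenyl member, 1.96 Å, about the same; the 4-methoxyphenyl member, 2.39 Å, and the cyclopropyl member, 2.39 Å, about the same. Does this distance go along with the barrier here?

Among the five members, in every pair that differs in both, the lower barrier in electronic energy above the reactant at its lowest located minimum at ωB97M-V/def2-TZVP//B3LYP-D3(BJ)/def2-SVP in the gas phase goes with the shorter C9-S7 distance at the transition state; in one further pair the barrier differs though that distance does not.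

Now the bond that is lost, C2-O3. In rising order of the length of C2-O3 at the transition state: the 4-(methoxycarbonyl)phenyl member, 1.61 Å, and the 4-acetylphenyl member, 1.61 Å, and the phenyl member, 1.63 Å, about the same; the 4-methoxyphenyl member, 1.97 Å; the cyclopropyl member, 2.01 Å. And does this second distance go along with the barrier?

Among the five members, in every pair that differs in both, the lower barrier in electronic energy above the reactant at its lowest located minimum at ωB97M-V/def2-TZVP//B3LYP-D3(BJ)/def2-SVP in the gas phase goes with the shorter C2-O3 distance at the transition state; in one further pair the barrier differs though that distance does not.

Two quantities remain, the progress of the bonds and the atomic charges, and by bond order is meant the Wiberg bond order in the IAO basis, by charge the IAO charge, at B3LYP-D3(BJ)/def2-SVP. Where on the path does the saddle point lie? The transition state is central in all five members. Which of C9-S7 and C2-O3 has come further there? C9-S7 is further along than C2-O3 at the transition state of the phenyl member, and at the transition state of the 4-acetylphenyl member, C9-S7 is further along than C2-O3. C9-S7 is further along than C2-O3 at the transition state of the 4-(methoxycarbonyl)phenyl member. At the transition state of the cyclopropyl member, C9-S7 is less advanced than C2-O3, and at the transition state of the 4-methoxyphenyl member, C2-O3 is further along than C9-S7.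

What charge does the sulfur carry at that point? In rising order of the charge on S7 at the transition state: the 4-methoxyphenyl member, 1.47 e, and the cyclopropyl member, 1.48 e, about the same; the 4-acetylphenyl member, 1.66 e, and the phenyl member, 1.66 e, and the 4-(methoxycarbonyl)phenyl member, 1.67 e, about the same. And the carbon that receives it? In rising order of the charge on C9 at the transition state: the 4-(methoxycarbonyl)phenyl member, -0.20 e, and the 4-acetylphenyl member, -0.20 e, and the phenyl member, -0.19 e, about the same; the 4-methoxyphenyl member, -0.04 e, and the cyclopropyl member, -0.04 e, about the same. What of O3, the atom that parts from C2? In rising order of the charge on O3 at the transition state: the cyclopropyl member, -0.74 e, and the 4-methoxyphenyl member, -0.73 e, about the same; the phenyl member, -0.65 e, and the 4-(methoxycarbonyl)phenyl member, -0.64 e, and the 4-acetylphenyl member, -0.64 e, about the same.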